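`Br[C:8]#[N+:1][O-:7].O=C1CCC[CH:5]=[C:2]1Cl`

Which bonds have to be made here, C8-C2 and O7-C5 or others, and which drawn multiple bonds lose order as they appear? Read it from the reaction itself: `Br[C:8]#[N+:1][O-:7].O=C1CCC[CH:5]=[C:2]1Cl>>O=C1CCC[C@H:5]2[O:7][N:1]=[C:8](Br)[C@@:2]12Cl`. The step drawn here, read from left to right, is a 1,3-dipolar cycloaddition of a nitrile oxide to an alkene.

Take the two molecules one at a time. The nitrile oxide `Br[C:8]#[N+:1][O-:7]` is a short chain: a bromine on C8, then a triple bond from C8 to N1, then a single bond from N1 to O7. N1 carries the formal positive charge and O7 the formal negative charge. The alkene `O=C1CCC[CH:5]=[C:2]1Cl` is a ketone with a six-membered ring, and its carbon-carbon double bond lies between C2 and C5. What sits on those two atoms? C2 bears a chlorine and is bonded to the carbonyl carbon of the ring. C5 bears a hydrogen and is bonded to a chain of three methylene groups, which leads round the ring to that same carbonyl carbon.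

What happens between the two molecules? Two bonds form: C8, the carbon with the bromine, bonds to C2, the carbon with the chlorine, and O7 bonds to C5. C2-C5 drops to a single bond. C8-N1, a triple bond in the reactant, is a double bond in the product. At the saddle point the reacting atoms form a ring of five atoms.

And what is new in the product `O=C1CCC[C@H:5]2[O:7][N:1]=[C:8](Br)[C@@:2]12Cl`? It has a five-membered ring of O7, N1, C8, C2 and C5, fused to the six-membered ring along C2-C5. C8 keeps its bromine, C2 its chlorine and C5 its hydrogen, and the formal charges are gone.

On geometries from B3LYP-D3(BJ)/def2-SVP throughout: electronic energies in the gas phase, with barriers from the separated molecules. From B3LYP-D3(BJ)/def2-SVP to B3LYP-D3(BJ)/def2-TZVP this step's barrier goes from 4.4 kcal/mol to 6.9 kcal/mol: by +2.5 kcal/mol. The 1,453 steps of its class computed alike show +2.9 kcal/mol in the median for that change, eight of ten between +2.1 kcal/mol and +4.0 kcal/mol: this step lies inside that span. The barrier at B3LYP-D3(BJ)/def2-SVP with the class's median added came within 1.1 kcal/mol of the barrier at B3LYP-D3(BJ)/def2-TZVP in eight of ten or more of these steps: allow for as much on a next step of the class. This step's own sum, 7.3 kcal/mol, misses its barrier at B3LYP-D3(BJ)/def2-TZVP by 0.4 kcal/mol: within the allowance.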